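`C=C(O)[C:9](N)([O:5]C)[NH:7][CH3:8]`

As drawn, the central carbon C9 of `C=C(O)[C:9](N)([O:5]C)[NH:7][CH3:8]` bears four different groups: an amino group, a methoxy group bound through O5, a methylamino group bound through N7, and a vinyl group with a hydroxyl on its inner carbon. The reaction as drawn is `C=C(O)[C:9](N)([O:5]C)[NH:7][CH3:8]>>[H]/[N:7]=[C:9](\N)C(=C)O.C[O:5][CH3:8]`. This step is classed by the bonds that change in it: a carbon-oxygen bond forms, a carbon-nitrogen bond breaks, a carbon-oxygen bond breaks and a carbon-nitrogen single bond becomes a double bond; the other members are steps that start from one molecule, taken from two public data sets and computed anew, that share this pattern. In the steps of one class the same bonds change and the same ones share an atom; the members have at most 10 non-hydrogen atoms. Two of the atoms on C9 carry what reacts: O5 bears a methyl group besides C9, and N7 bears one hydrogen and the methyl carbon C8. The methyl carbon C8 changes partner within the one molecule: C8-N7 breaks and C8-O5 forms. In the same step O5-C9 breaks, and C9-N7 rises to a double bond. At the saddle point C8, O5, C9 and N7 stand in a ring of four atoms. Two molecules result. Dimethyl ether, `C[O:5][CH3:8]`, has O5 newly bound to C8 as its second methyl group. The amidine `[H]/[N:7]=[C:9](\N)C(=C)O` has the new double bond between C9 and N7, and N7 now bears a single hydrogen as its only substituent. In this class one molecule passes through the saddle point; its barriers here are measured from the minimum at the reactant end of the path, at B3LYP-D3(BJ)/def2-SVP, gas phase, on that level's own geometries and harmonic frequencies. The energy that vibrations keep at absolute zero, the zero-point energy, differs between starting point and saddle point: that difference is added to the electronic barrier. This step has an electronic barrier of 79.5 kcal/mol; with zero-point energy it stands at 75.7 kcal/mol: a correction of -3.8 kcal/mol. Counted over 134 of the class's steps, the correction has a median of -3.2 kcal/mol; the middle four fifths reach from -4.0 kcal/mol to -2.3 kcal/mol; the step told here lies inside that range. For a further step of the class: its electronic barrier less 3.2 kcal/mol, margin 0.9 kcal/mol: enough in at least four of five counted steps. On this step the rule predicts 76.3 kcal/mol, the calculation finds 75.7 kcal/mol, 0.6 kcal/mol away, inside the margin.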